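`CC[N:1]=[N+:2]=[N-:4].CC[C:9](C)=[CH2:5]`

Notes to self on what the barrier of this cycloaddition means. Bonds to start with: N1-C5 forms and N4-C9 forms, joining `CC[N:1]=[N+:2]=[N-:4]` to `[CH2:5]=[C:9](C)CC` and giving `CC[N:1]1[CH2:5][C@:9](C)(CC)[N:4]=[N:2]1`. In the drawn structures C5-C9 drops to a single bond and N1-N2 drops to a single bond as well. N1 carries the ethyl group of the azide; C5 is the methylene end of the alkene, and C9 carries a methyl and an ethyl group. At the transition state the reacting atoms form a ring of five atoms: N1, N2, N4, C9, C5.

Questions to keep open. How high is the saddle point above the two molecules? How does that height depend on the kind of energy quoted? How does it depend on the level used on the same geometries?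

Convention, stated once: what follows is electronic energy at ωB97M-V/def2-TZVP on geometries from B3LYP-D3(BJ)/def2-SVP in the gas phase wherever nothing else is named, with each barrier counted from the separated molecules. With that fixed, the calculation gives a barrier of 21.5 kcal/mol in electronic energy above the separated molecules at ωB97M-V/def2-TZVP//B3LYP-D3(BJ)/def2-SVP in the gas phase.

Now the kinds of energy, one at a time. For the zero-point step, going from electronic energy to electronic energy with zero-point energy at B3LYP-D3(BJ)/def2-SVP in the gas phase moves the barrier, counted from the separated molecules, by 0.9 kcal/mol, which counts as about the same. For the thermal step, going from electronic energy to enthalpy at B3LYP-D3(BJ)/def2-SVP in the gas phase moves the barrier, counted from the separated molecules, by 0.4 kcal/mol, which counts as about the same. The free energy is a different matter: going from electronic energy to free energy (harmonic, 1 atm) at B3LYP-D3(BJ)/def2-SVP in the gas phase raises the barrier, counted from the separated molecules, by 13.4 kcal/mol. The computed value to write down here is a barrier of 34.9 kcal/mol in free energy (harmonic, 1 atm) above the separated molecules at ωB97M-V/def2-TZVP//B3LYP-D3(BJ)/def2-SVP in the gas phase. Treating the low modes after Grimme leads to a barrier of 35.5 kcal/mol in free energy (low modes after Grimme, 1 atm) above the separated molecules at ωB97M-V/def2-TZVP//B3LYP-D3(BJ)/def2-SVP in the gas phase.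

Reminder on the standard state: a free energy meant for a dissolved species refers each species to unit molar concentration, where the gas convention refers it to unit pressure. With that change the harmonic result is a barrier of 33.0 kcal/mol in free energy (harmonic, 1 M) above the separated molecules at ωB97M-V/def2-TZVP//B3LYP-D3(BJ)/def2-SVP in the gas phase. The Grimme variant comes out as a barrier of 33.6 kcal/mol in free energy (low modes after Grimme, 1 M) above the separated molecules at ωB97M-V/def2-TZVP//B3LYP-D3(BJ)/def2-SVP in the gas phase.

Then the levels, same geometries throughout. Side by side: keeping the structures of the saddle point and of the minima on both sides as B3LYP-D3(BJ)/def2-SVP gave them, the barrier in electronic energy above the separated molecules in the gas phase is 15.3 kcal/mol at B3LYP-D3(BJ)/def2-SVP, 21.3 kcal/mol at B3LYP/6-31G(d), 18.7 kcal/mol at M06-2X/6-31G(d), 18.9 kcal/mol at PBE0-D3(BJ)/def2-TZVP and 21.5 kcal/mol at ωB97M-V/def2-TZVP. Against the geometry's own level, set against B3LYP-D3(BJ)/def2-SVP, B3LYP/6-31G(d)//B3LYP-D3(BJ)/def2-SVP raises the barrier, counted from the separated molecules, by 6.0 kcal/mol, both in electronic energy in the gas phase. Next, set against B3LYP-D3(BJ)/def2-SVP, M06-2X/6-31G(d)//B3LYP-D3(BJ)/def2-SVP raises the barrier, counted from the separated molecules, by 3.3 kcal/mol, both in electronic energy in the gas phase. Finally, set against B3LYP-D3(BJ)/def2-SVP, PBE0-D3(BJ)/def2-TZVP//B3LYP-D3(BJ)/def2-SVP raises the barrier, counted from the separated molecules, by 3.6 kcal/mol, both in electronic energy in the gas phase.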